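`CO[C:2]1=[C:5](Cl)[CH2:8][N:9]=[N:1][CH2:7]1>>CO[C:2]([C:5](Cl)=[CH2:8])=[CH2:7].[N:9]#[N:1]`

`CO[C:2]1=[C:5](C(F)(F)F)[CH2:8][N:9]=[N:1][CH2:7]1>>CO[C:2]([C:5](C(F)(F)F)=[CH2:8])=[CH2:7].[N:9]#[N:1]`

The pair shown is made of two reactions of a single class: each time, from left to right as drawn, a retro-Diels-Alder loss of dinitrogen from a 3,6-dihydropyridazine to a diene.

One group separates the two structures: the chloro member carries a chlorine atom on C5, and the trifluoromethyl member carries a trifluoromethyl group on that same carbon. The left-hand side of each reaction is a single molecule, a six-membered ring. Its ring atoms run in the sequence C2, C5, C8, N9, N1, C7, with a double bond between the two nitrogen atoms and another between C2 and C5. The right-hand side holds two molecules: an open-chain diene with the carbon sequence C7, C2, C5, C8, and dinitrogen, made of N9 and N1. In both reactions C8-N9 and C7-N1 break. C8-C5 and C2-C7, single bonds on the left-hand side, rise to double bonds. C5-C2 drops to a single bond, and N1-N9 rises from a double to a triple bond. On each side the changed group stands directly on C5, an atom of both C8-C5 and C5-C2. It also stands next to C8, whose bond to N9 is gone on the right-hand side.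

What is compared throughout is the reaction energy at B3LYP-D3(BJ)/def2-SVP in the gas phase; for both members the reaction energy is taken between the separate, relaxed molecules of the two sides, right-hand side less left-hand side; two reaction energies within 1.0 kcal/mol of each other are too close to call; otherwise the more negative one is named as the lower; the four numbers rest on the structures optimised at B3LYP-D3(BJ)/def2-SVP, on which the harmonic frequencies are computed at the same level; the conditions behind a free energy are an ideal gas at 1 atm for each molecule, and 298.15 K; both reactions split one molecule into two; the entropy gained with the new free motion enters only the free energy, with a minus sign.

The reaction energies in electronic energy are -35.5 kcal/mol (the chloro member) and -33.7 kcal/mol (the trifluoromethyl member); the two differ by 1.8 kcal/mol, with the chloro member the lower.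

Taken in free energy, the reaction energy is -49.4 kcal/mol in the chloro member's case and -48.4 kcal/mol in the trifluoromethyl member's: too close to call, the difference being 1.0 kcal/mol.

Run the trifluoromethyl member's reaction forwards and the chloro member's backwards, on paper: the energy of that exchange is the trifluoromethyl member's reaction energy less the chloro member's.

The shifts from electronic energy to free energy are -13.9 kcal/mol (the chloro member) and -14.7 kcal/mol (the trifluoromethyl member); with its sign, the difference is +1.8 kcal/mol before and +1.0 kcal/mol after the change, 0.8 kcal/mol apart.

For this class the count runs over 315 pairs, which draw on 253 reactions: by size, reaction energies shift by 14.8 kcal/mol in the median and differences change by 0.4 kcal/mol; eight in ten differences change by no more than 0.8 kcal/mol; 240 pairs can be ranked in electronic energy, and in free energy the ranking is unchanged in 216, reversed in none and lost, as too close, in 24; the pairs counted for the class include this pair.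

If a further pair from the class is to be judged, carry the difference in electronic energy over unchanged; eight times out of ten the difference in free energy lies within 0.8 kcal/mol of that; the lower member stays the lower in 216 of 240 pairs that can be ranked; single reaction energies are shifted at least twice as much, 14.8 kcal/mol against 0.4 kcal/mol in the median; the accuracy of the harmonic treatment is not what these counts test.

Held against that rule, this pair's difference changes by 0.8 kcal/mol, within the rule's 0.8 kcal/mol; the chloro member lies lower in electronic energy, while in free energy no lower member can be named.

How often such an estimate holds was counted on some computed cases of the class; for further cases it may hold less often.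

The electronic reaction energies are better taken from ωB97M-V/def2-TZVP, which on the same geometries gives -41.5 kcal/mol for the chloro member and -40.5 kcal/mol for the trifluoromethyl member.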